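Read the drawing outward from the reacting atoms: `C[N:4]([C:9](c1ccccc1Cl)=[O:6])[SiH:2](C)C>>C/[N:4]=[C:9](\c1ccccc1Cl)[O:6][SiH:2](C)C`. On the left, N4 carries three groups: a methyl group, the silyl group through Si2, and the carbonyl carbon C9. Si2 in turn carries one hydrogen and two methyl groups besides N4. C9 is double-bonded to O6, single-bonded to N4, and joined on its third side to a benzene ring. That ring bears one chlorine atom, on the ring carbon right next to the one attached to C9. O6 is bonded to C9 alone. The left-hand molecule is an amide with a methyl group and a silyl group on its nitrogen. On the right, the same atoms are connected differently: N4 is double-bonded to C9 and keeps its methyl group, C9 keeps the chlorinated ring, and O6 now stands between C9 and Si2, with a single bond to each. The right-hand molecule is a silyl imidate, an isomer of the left-hand one. As drawn, from left to right, this step is a 1,3-shift of a silyl group from nitrogen to oxygen.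

Comparing the two sides atom by atom gives the account of the step. Si2-O6 forms as a new bond. Si2-N4 breaks. N4-C9 rises to a double bond, and C9-O6 drops to a single bond. The three atoms N4, C9 and O6 make a chain, and Si2 moves from one end of that chain to the other, while C9 in the middle stays bonded to both ends. The step as drawn has one starting molecule and one product, with nothing added or lost. The methyl group stays on N4, the hydrogen and the two methyl groups stay on Si2, and the chlorinated ring stays on C9. Neither side carries a formal charge on any atom. The groups next to the moving silicon are the same on both sides: a methyl group at the nitrogen end, and at the middle carbon the ring with its chlorine beside the point of attachment.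

At B3LYP-D3(BJ)/def2-SVP in the gas phase: electronic energies, counted from the minimum at the reactant end of the path; a bond's progress is the share made of its change in Wiberg bond order between the path's two ends. The barrier comes to 16.0 kcal/mol, the reaction energy to +4.0 kcal/mol. At the saddle point Si2-O6 measures 1.99 Å (bond order 0.41) and Si2-N4 measures 2.02 Å (bond order 0.46). At the saddle point the two forming and breaking bonds have come 49% of their way on the mean; its class, 46 steps computed alike, has a median of 51%, with eight of ten from 48% to 55%: this step lies at the lower edge of that span. Of these steps the half with a reaction energy of +9.2 kcal/mol or under has its saddle points at a median of 49%, the other half at 53%: in this class the bonds have come less far at the saddle points of the less uphill steps; this step is of the less uphill half. Beside two other classes computed alike, from the most downhill on, each with its median reaction energy and the median of how far the bonds have come at its saddle points: 120 steps of the kind an epoxidation of an alkene by a peracid (the Prilezhaev reaction): -52.6 kcal/mol, 28%; 120 steps of the kind a propargyl Claisen-type [3,3]-sigmatropic rearrangement to an allene: -24.9 kcal/mol, 38%; this step's own class, 46 steps: +9.2 kcal/mol, 51%.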